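`C[N+:3]([CH-:2][C:7](C1CCCC1)=[CH2:9])=[CH2:8]>>C[N:3]1[CH:2]=[C:7](C2CCCC2)[CH2:9][CH2:8]1`

`CC(C)(C)O[C:7](=[CH2:9])[CH-:2][N+:3](C)=[CH2:8]>>CC(C)(C)O[C:7]1=[CH:2][N:3](C)[CH2:8][CH2:9]1`

The two reactions shown share their class: either one, taken from left to right as drawn, is a 1,5-electrocyclisation of a C-vinyl azomethine ylide.

The cyclopentyl member and the tert-butoxy member share one reacting framework, with the same five labelled atoms in both. On the left-hand side of each stands an open chain running C8, N3, C2, C7, C9. C8 is a methylene carbon double-bonded to N3, which carries a formal positive charge. C2 bears a formal negative charge and is joined to C7, and C7 is double-bonded to the methylene carbon C9. On the right-hand side of each stands a neutral five-membered ring made up of N3, C2, C7, C9 and C8. The right-hand side has one bond that the left-hand side lacks: C8-C9 forms and closes the ring. N3-C8 drops to a single bond, C7-C9 drops to a single bond, and C2-C7 rises to a double bond. The formal charges on N3 and C2 are gone. The one group that is changed stands on C7: a cyclopentyl group, bound through a ring carbon, in the cyclopentyl member, and a tert-butoxy group, bound through its oxygen, in the tert-butoxy member. On both sides of each reaction this group sits directly on C7, an atom whose bonds change.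

A reaction energy is, for both members, the difference between the reactant and the product, each at its lowest located minimum, left-hand side subtracted from right-hand side; only the kind of energy changes; level and medium stay B3LYP-D3(BJ)/def2-SVP and the gas phase; lower means further towards the negative; at 1.0 kcal/mol or less apart, two reaction energies are too close to call; reactants and products keep the structures optimised at B3LYP-D3(BJ)/def2-SVP, where their harmonic frequencies are computed as well; the conditions behind a free energy are an ideal gas at 1 atm for each molecule, and 298.15 K. For the reaction energy in electronic energy the calculation returns -40.3 kcal/mol for the cyclopentyl member and -35.6 kcal/mol for the tert-butoxy member: a difference of 4.7 kcal/mol, and the cyclopentyl member lies lower. In free energy, -37.3 kcal/mol is computed as the reaction energy of the cyclopentyl member, -32.8 kcal/mol as that of the tert-butoxy member; the difference comes to 4.5 kcal/mol, and the lower value belongs to the cyclopentyl member. Run the tert-butoxy member's reaction forwards and the cyclopentyl member's backwards, on paper: the energy of that exchange is the tert-butoxy member's reaction energy less the cyclopentyl member's. The step from electronic energy to free energy changes the reaction energy of the cyclopentyl member by +3.0 kcal/mol and that of the tert-butoxy member by +2.8 kcal/mol; with its sign, the difference is +4.7 kcal/mol before and +4.5 kcal/mol after the change, 0.2 kcal/mol apart. In this class, where 154 pairs of 112 reactions are counted, by size, reaction energies shift by 2.7 kcal/mol in the median and differences change by 0.3 kcal/mol; eight in ten differences change by no more than 0.8 kcal/mol; of 132 pairs with a lower member in electronic energy, that member is still the lower in free energy in 125, the other one in none, and the call is too close in 7; the pairs counted for the class include this pair. Given a further pair from this class, the difference in electronic energy serves as the estimate in free energy, to within 0.8 kcal/mol eight times out of ten; of the 132 ranked pairs the ranking survives in 125; one reaction energy alone shifts by 2.7 kcal/mol in the median, at least double the 0.3 kcal/mol of a difference; agreement between the two settings is counted; the accuracy of the harmonic treatment is a separate matter. Carried over unchanged, this pair's difference would be off by 0.2 kcal/mol, within the 0.8 kcal/mol allowed; the cyclopentyl member stays the lower member, in electronic energy and in free energy.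

How often such an estimate holds was counted on some computed cases of the class; for further cases it may hold less often.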